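In `O=[C:8]1[CH2:5][CH:3]=[C:4](c2ccco2)[CH2:1][O:6]1>>O=[C:8]=[O:6].c1coc([C:4]([CH:3]=[CH2:5])=[CH2:1])c1`, two bonds have to break, C5-C8 and C1-O6, and no new bond forms between atoms that start unbonded. Each of the other changes is a change of bond order within the same ring.

What does the starting structure look like? `O=[C:8]1[CH2:5][CH:3]=[C:4](c2ccco2)[CH2:1][O:6]1` is a cyclic ester with a six-membered ring. C8 carries the carbonyl oxygen and is joined to O6 and to the methylene carbon C5. O6 is joined to the second methylene carbon, C1. C3 and C4 hold the ring's one carbon-carbon double bond, with C5 on C3 and C1 on C4, and C4 also bears the furan ring.

What leaves? The two breaking bonds cut the ring in two places, so C8, O6 and the carbonyl oxygen depart as carbon dioxide, `O=[C:8]=[O:6]`. O6-C8 rises to a double bond.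

What stays behind? C5, C3, C4 and C1 remain as a chain of four carbons, `[CH2:5]=[CH:3][C:4](=[CH2:1])c1ccco1`, a diene with the furan ring on C4. C5-C3 rises to a double bond, C4-C1 rises to a double bond, and C3-C4 drops to a single bond. Each of the six ring bonds of the reactant thus changes: two break and four change order.

Do hydrogens or the furan ring take part? No bond to hydrogen appears among the changes: C1 and C5 keep two hydrogens each, C3 keeps one, and C4 has none. The furan ring stands unchanged on both sides of the arrow.

How high is the barrier to this loss of carbon dioxide?

No structure was relaxed in a solvent: each number there rests on single points at the gas-phase geometries and is set against the gas phase; energies are electronic, at B3LYP-D3(BJ)/def2-SVP, the barrier counted from the minimum at the reactant end of the path; 0.5 kcal/mol or less counts as about the same.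

The calculation finds a barrier of 42.2 kcal/mol in the gas phase.

Acetonitrile lowers the barrier by 1.6 kcal/mol in the conductor-like model and lowers it by 1.0 kcal/mol in SMD.

Toluene lowers the barrier by 0.8 kcal/mol in the conductor-like model and lowers it by 0.2 kcal/mol in SMD: the second counts as about the same as in the gas phase.

Acetonitrile leaves the barrier 0.8 kcal/mol below where toluene leaves it, both in the conductor-like model.

In the product, C8 stands at the centre of carbon dioxide, between O6 and the carbonyl oxygen.

Charges are IAO charges.

The labelled atoms are the six ring atoms as drawn, C1, C3, C4, C5, O6 and C8: at them C5-C8 and C1-O6 break, C5-C3, C4-C1 and O6-C8 rise to double bonds, and C3-C4 drops to a single bond.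

The labelled atoms bear about as much charge, whatever its sign, at the transition state as at the reactant end of the path.

In every 100 steps computed alike whose labelled atoms bear about as much charge, signs aside, at the transition state, acetonitrile in the conductor-like model lowers the barrier in 51, raises it in 16 and leaves it about the same in 33: this step belongs to the 51 with the lower barrier; in SMD acetonitrile lowers this step's barrier.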